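Exam question: for the step `CC[S:4]CCC(=O)OC.FC(F)(F)[C:6](=[O:5])[O:1][OH:3]>>CC[S@@:4](CCC(=O)OC)=[O:3].FC(F)(F)[C:6]([OH:5])=[O:1]`, which bonds change, where does the transition state lie, and how high is the barrier?

S4 carries an ethyl group and a chain that ends in the ester group. O3 is the outer oxygen of the peroxide unit and bears H3. O1 links O3 to C6, and C6 carries the carbonyl oxygen O5 and the trifluoromethyl group. The drawing requires that S4-O3 and H3-O5 form while O3-H3 and O3-O1 break. On the product side O3 sits on S4 as the sulfoxide oxygen, the former H3 sits on O5, and O1 stands as the carbonyl oxygen on C6. In the acid, O1-C6 rises to a double bond and C6-O5 drops to a single bond.

As drawn, from left to right, this step is an oxidation of a sulfide or thiophene at sulfur by a peracid. The barrier is computed for the neutral sulfide and the neutral peracid in the gas phase, so it gives no rate, and this step alone does not show how a sulfide compares with its sulfoxide.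

The forecaster reasoned that the trifluoromethyl group would make O3 a very good electrophilic oxygen and O1 a very good leaving group. A soft sulfur and a weak peroxide bond should make for an easy step and a strong release of energy. The forecaster expected an early transition state because the release of energy should be strong. It reasoned that the path would run in two stages, with the heavy atoms moving in the first and H3 moving from O3 to O5 in the second. It assumed that O3-H3 would loosen before H3-O5 formed.

Unless the sentence names something else, read every energy as electronic energy at B3LYP-D3(BJ)/def2-SVP in the gas phase and every barrier as measured from the complex of the two partners. The bond orders are of Wiberg's kind, in the IAO basis and the charges are IAO charges.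

The atoms to watch are S4, O3, O1, H3 and O5. 1% of the way along the stretch of the path in which the bonds change, the electronic energy at B3LYP-D3(BJ)/def2-SVP in the gas phase lies 5.2 kcal/mol above the complex of the two partners; S4-O3 measures 2.54 Å (bond order 0.15), H3-O5 measures 1.94 Å (0.06), O3-H3 measures 0.99 Å (0.78), O3-O1 measures 1.54 Å (0.81).

Where does the transition state lie? The transition state comes at 12% of the stretch of the path in which the bonds change. The blind forecast that the transition state would be early holds: judged by how far the bond changes have come at the transition state, 13% on average (under 40% early, over 60% late), the transition state is early; the per cent of the stretch says where it lies on the way, which is another measure.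

For that saddle the calculation gives an 11.5 kcal/mol barrier at ωB97M-V/def2-TZVP//B3LYP-D3(BJ)/def2-SVP in the gas phase, in electronic energy, above the complex of the two partners. The path's own profile carries a 5.9 kcal/mol barrier at B3LYP-D3(BJ)/def2-SVP in the gas phase, in electronic energy, above the complex of the two partners. The blind forecast of 9.0 kcal/mol for the barrier in electronic energy above the complex of the two partners at B3LYP-D3(BJ)/def2-SVP in the gas phase lies 3.1 kcal/mol over the calculated value.

Do the bonds change together or one after the other? Along the path O3-O1 changes before O3-H3, and along the path S4-O3 changes before H3-O5. Now H3, between its two oxygens. The blind forecast that O3-H3 would change before H3-O5 along the path does not hold: along the path H3-O5 and O3-H3 change together. The forecast that the path would run in two stages does not hold: the path has a single stage.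

Back to O3 with its neighbours S4, O1 and H3. 73% of the way along the stretch of the path in which the bonds change, the electronic energy at B3LYP-D3(BJ)/def2-SVP in the gas phase lies 15.1 kcal/mol below the complex of the two partners; S4-O3 measures 1.62 Å (bond order 0.96), H3-O5 measures 1.78 Å (0.17), O3-H3 measures 1.05 Å (0.66), O3-O1 measures 2.35 Å (0.04). The path goes on beyond the point at 73% of that stretch: the energy there is still 33.0 kcal/mol above the minimum at the product end of the path. The calculation assigns the step a reaction energy of -48.1 kcal/mol at B3LYP-D3(BJ)/def2-SVP in the gas phase, in electronic energy, between the minima at the two ends of the path. The def2-SVP basis is too small for the bonds of oxidised sulfur. With the geometries unchanged, a better level, ωB97M-V/def2-TZVP, gives this step a reaction energy of -57.7 kcal/mol.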